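`O=[N+]([O-])c1ccc[c:4](-[c:8]2[n:5][o:2][c:7](=O)[o:9]2)c1>>O=[C:7]=[O:2].O=[N+]([O-])c1ccc[c:4]([N:5]=[C:8]=[O:9])c1`

`O=[c:7]1[o:2][n:5][c:8](-[c:4]2ccccn2)[o:9]1>>O=[C:7]=[O:2].c1cc[c:4]([N:5]=[C:8]=[O:9])nc1`

One class holds both reactions shown: taken from left to right as drawn, either one is a loss of carbon dioxide from a dioxazolone to an isocyanate (the Lossen type).

Both reactions begin from a single molecule built on the same five-membered dioxazolone ring, and both end in two molecules, carbon dioxide and an isocyanate. On the left-hand side, the ring runs from C8 through N5, O2, C7 and O9 back to C8, and C7 also bears a carbonyl oxygen. The right-hand side has one new bond between labelled atoms: C4-N5 forms. Three bonds of the left-hand side are gone: C4-C8, N5-O2 and C7-O9 break. C7, O2 and the carbonyl oxygen make up the carbon dioxide, in which O2-C7 rises to a double bond. N5, C8 and O9 make up the isocyanate unit, in which C8-O9 rises to a double bond.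

The one group that is changed is the ring that contains C4, an atom whose bonds change; it stands on C8 on the left-hand side and on N5 on the right-hand side. In the 3-nitrophenyl member, C4 belongs to a benzene ring, and the nitro group stands on that ring with one ring carbon between it and C4, on both sides of the reaction. In the 2-pyridyl member, C4 belongs to a pyridine ring, and the ring nitrogen is bonded directly to C4, on both sides of the reaction.

Which member has the lower, that is the more negative, reaction energy is said only for differences above 1.0 kcal/mol; reactants and products keep the structures optimised at B3LYP-D3(BJ)/def2-SVP, where their harmonic frequencies are computed as well; one definition serves both members: right-hand side less left-hand side, taken between the separate, relaxed molecules of the two sides; neither the level nor the medium changes: each number is a reaction energy at B3LYP-D3(BJ)/def2-SVP in the gas phase; each free energy is that of ideal gases at 1 atm and 298.15 K; two product molecules have more free motion than the one reactant had, and only the free energy counts that gain of entropy.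

In electronic energy the 3-nitrophenyl member shows a reaction energy of -42.4 kcal/mol, the 2-pyridyl member one of -47.1 kcal/mol: a difference of 4.7 kcal/mol, and the 2-pyridyl member lies lower.

Taken in free energy, the reaction energy is -56.4 kcal/mol in the 3-nitrophenyl member's case and -60.8 kcal/mol in the 2-pyridyl member's; the difference comes to 4.4 kcal/mol, and the lower value belongs to the 2-pyridyl member.

The difference, the 2-pyridyl member's reaction energy less the 3-nitrophenyl member's, is what a formal exchange would cost or give: the 2-pyridyl member's reaction forwards together with the 3-nitrophenyl member's backwards.

From electronic energy to free energy, -14.0 kcal/mol is the shift of the 3-nitrophenyl member's reaction energy and -13.7 kcal/mol that of the 2-pyridyl member's; that takes the difference from -4.7 kcal/mol to -4.4 kcal/mol: a change of 0.3 kcal/mol.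

Within the class (269 counted pairs from 190 reactions), one reaction energy shifts by 14.1 kcal/mol and a pair's difference by 0.3 kcal/mol (median sizes); in eight pairs out of ten the difference changes by 0.6 kcal/mol at most; for the 104 pairs that can be ranked in electronic energy, the ranking in free energy is the same in 93, reversed in none and too close to call in 11; that count includes this pair.

For a pair of the class that was not counted, no correction is applied: the difference in electronic energy is taken over in free energy, and eight times out of ten that misses by 0.6 kcal/mol or less; of the 104 ranked pairs the ranking survives in 93; single reaction energies are shifted at least twice as much, 14.1 kcal/mol against 0.3 kcal/mol in the median; the counts compare one setting with the other and give no verdict on the harmonic treatment.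

The rule, applied to this pair, misses by 0.3 kcal/mol, within the 0.6 kcal/mol allowed; the 2-pyridyl member stays the lower member, in electronic energy and in free energy.

How often such an estimate holds was counted on some computed cases of the class; for further cases it may hold less often.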